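Both reactions start from the same azide, `N#Cc1ccc(N=[N+]=[N-])cc1`, and in both a terminal alkene adds across its chain of three nitrogens. Drawn out for the trifluoroacetyl case, the reaction is `N#Cc1ccc([N:4]=[N+:9]=[N-:6])cc1.O=C(C(F)(F)F)[CH:5]=[CH2:1]>>N#Cc1ccc([N:4]2[N:9]=[N:6][CH2:1][C@@H:5]2C(=O)C(F)(F)F)cc1`, and for the cyanomethyl case it is `N#Cc1ccc([N:4]=[N+:9]=[N-:6])cc1.N#CC[CH:5]=[CH2:1]>>N#CC[C@@H:5]1[N:4](c2ccc(C#N)cc2)[N:9]=[N:6][CH2:1]1`. N4 carries the cyanophenyl ring, N9 is the middle nitrogen and N6 is the end nitrogen. In each alkene, C1 is the methylene end and C5 carries the group. Two bonds form, N4-C5 and N6-C1, and a five-membered ring closes.

The one thing that changes is the group on C5: `[CH2:1]=[CH:5]C(=O)C(F)(F)F` has a trifluoroacetyl group there and `[CH2:1]=[CH:5]CC#N` has a cyanomethyl group. That group sits directly on an atom that gains a bond. How high is the barrier in each case? Which of the two new bonds has come further at the transition state, and how is charge spread over N4, C5 and C1?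

For the heights, energies are given in electronic energy at ωB97M-V/def2-TZVP//B3LYP-D3(BJ)/def2-SVP in the gas phase and a barrier is counted from the separated molecules, unless something else is named. In the calculation, from the cyanomethyl member to the trifluoroacetyl member the barrier in electronic energy above the separated molecules at ωB97M-V/def2-TZVP//B3LYP-D3(BJ)/def2-SVP in the gas phase goes down by 1.4 kcal/mol, from 18.4 kcal/mol to 17.0 kcal/mol. A second pair of barrier numbers comes from the calculation as well: the barrier in electronic energy above the separated molecules at B3LYP-D3(BJ)/def2-SVP in the gas phase for the trifluoroacetyl member, 9.7 kcal/mol, is lower than that for the cyanomethyl member, 12.0 kcal/mol.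

Now to the transition states themselves; charges are IAO charges and bond orders are Wiberg bond orders in the IAO basis, at B3LYP-D3(BJ)/def2-SVP. The group sits on C5. The bond to watch is N4-C5, with N6-C1 as its partner at the other end of the alkene. Does N4-C5 keep pace with N6-C1? N6-C1 is further along than N4-C5 at the transition state of the trifluoroacetyl member. How evenly do the two bonds change across the pair? The synchronicity at the transition state of the trifluoroacetyl member, 0.77, is smaller than that at the transition state of the cyanomethyl member, 0.88. Along the path as a whole, the transition state is early in both members, and the two members are about the same in the mean share of their change in bond order that the two forming bonds have made and the charge on N6, all at the transition state.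

Next come the charges, beginning with the two atoms joined by N4-C5: the charge on C5 at the transition state of the cyanomethyl member, -0.09 e, is more positive than that at the transition state of the trifluoroacetyl member, -0.16 e, and the charge on N4 at the transition state of the trifluoroacetyl member, -0.16 e, is more positive than that at the transition state of the cyanomethyl member, -0.19 e.

Where does each reaction end up once the ring has closed? The computed result is that the reaction energy in electronic energy between the separate, relaxed molecules of the two sides at ωB97M-V/def2-TZVP//B3LYP-D3(BJ)/def2-SVP in the gas phase for the cyanomethyl member, -30.8 kcal/mol, is lower than that for the trifluoroacetyl member, -27.1 kcal/mol.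

That leaves C1, the alkene carbon without the group. On that carbon, the charge on C1 at the transition state of the trifluoroacetyl member, -0.24 e, is more positive than that at the transition state of the cyanomethyl member, -0.28 e. Does the charge on C1 go along with the barrier in this pair?

In this pair the lower barrier in electronic energy above the separated molecules at ωB97M-V/def2-TZVP//B3LYP-D3(BJ)/def2-SVP in the gas phase goes with the less negative charge on C1 at the transition state.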